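In `CC(=O)[N-:3]/[N+:5](C)=[N:4]/C.C[Se][CH:7]=[CH2:9]>>C[Se][C@H:7]1[N:4](C)[N:5](C)[N:3](C(C)=O)[CH2:9]1` the bonds to make are N4-C7 and N3-C9, and nothing drawn gets cut outright: N4-N5 drops to a single bond, and C7-C9 drops to a single bond.

The step drawn here, read from left to right, is a 1,3-dipolar cycloaddition of an azimine to an alkene.

Start with the azimine, `C/[N:4]=[N+:5](\C)[N-:3]C(C)=O`. Its chain runs N3, N5, N4: three nitrogen atoms in a row, with N5 in the middle. N3 carries the formal minus charge and an acetyl group, so a carbonyl carbon sits right next to it. N5 carries the formal plus charge and a methyl group. N4 has a methyl group of its own and is drawn doubly bonded to N5. The two reacting ends of the chain are N3 and N4, and each holds one carbon substituent: acetyl at N3, methyl at N4.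

Now the alkene, `[CH2:9]=[CH:7][Se]C`. C7 is the substituted end: it holds one hydrogen and a selenium atom, and that selenium carries a methyl group. C9 is a bare methylene end with two hydrogens. Nothing else sits on either carbon.

Pairing the ends, keep the labels straight: N4 goes with C7, and N3 goes with C9. So the methyl-bearing end of the chain meets the selenium-bearing carbon, and the acetyl-bearing end meets the methylene end.

The product is `C[Se][C@@H:7]1[CH2:9][N:3](C(C)=O)[N:5](C)[N:4]1C`. Its ring has five atoms, three nitrogen and two carbon, and every ring bond is drawn single. Walking round: C7, N4, N5, N3, C9, and back to C7. Both formal charges are gone, and the molecule is neutral as drawn. Each ring nitrogen keeps its substituent: methyl on N4, methyl on N5, acetyl on N3. C7 keeps its hydrogen and its selenium group, and now has four different neighbours, drawn with a defined configuration. C9 is the ring methylene, sitting between C7 and N3.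

The transition state of this step has the endo shape.

A bond's progress is the share made of its change in Wiberg bond order from end to end of the path; the energies, electronic, in the gas phase, at B3LYP-D3(BJ)/def2-SVP, count from the complex of the two partners. 17.6 kcal/mol is the barrier, -28.2 kcal/mol the reaction energy. The saddle point has N4-C7 at 2.22 Å (bond order 0.36) and N3-C9 at 2.01 Å (bond order 0.43). 39%: so far, on the mean, the two forming bonds have come at the saddle point; over 45 steps of the class, computed alike, the median is 39%, and the middle eight tenths run from 35% to 41%: this step lies inside that span. These steps split at their median reaction energy, -26.9 kcal/mol: the more downhill half has its saddle points at a median of 38%, the other half at 40%: in this class the bonds have come less far at the saddle points of the more downhill steps; this step is of the more downhill half. Its class beside two others computed alike, in the order of their median reaction energies; each gives that median and the median of how far the bonds have come at the saddle points: a Diels-Alder reaction, 3,848 steps: -34.9 kcal/mol, 35%; this step's class, 45 steps: -26.9 kcal/mol, 39%; a [2+2] cycloreversion of a beta-lactam to an alkene and an isocyanate, 34 steps: +13.8 kcal/mol, 66%. A next step of this step's class has 4 points to allow for around the class's median: eight of ten or more of its steps keep within that; less far the more downhill that next step is.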